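`Clc1cccc(C[C:4]#[CH:1])c1.C[S:3][OH:5]`

At C1, the terminal carbon of the alkyne, sits one hydrogen. At C4, its partner in the triple bond, sits a methylene group that links the alkyne to a benzene ring carrying chlorine in the meta position. In the second molecule, S3 bears a methyl group and O5, and O5 bears H5. The step as drawn is `Clc1cccc(C[C:4]#[CH:1])c1.C[S:3][OH:5]>>C[S@:3]([C:4](Cc1cccc(Cl)c1)=[CH2:1])=[O:5]`.

As drawn, from left to right, this step is a syn addition of a sulfenic acid to an alkyne over five centres, giving the vinyl sulfoxide.

Which carbon takes which atom? C4 takes the sulfur: C4-S3 forms. C1 takes the hydrogen from the oxygen: C1-H5 forms and O5-H5 breaks. Both new bonds start from the same triple bond, one at each of its carbons, and the C1-C4 triple bond becomes a double bond.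

What is new in the product? C1 now bears two hydrogens, the former H5 among them, and is the methylene end of the double bond. C4 now bears S3. S3 carries a doubly bonded O5, which has lost its hydrogen, and is a stereocentre in the drawn sulfoxide.

In this class two molecules meet at the saddle point; its barriers here are measured from the separated molecules, at B3LYP-D3(BJ)/def2-SVP, gas phase, on that level's own geometries and harmonic frequencies.

A barrier with zero-point energy is the electronic barrier plus the change in the energy that vibrations retain at absolute zero.

-1.2 kcal/mol: that is the correction of this step, whose barrier is 3.5 kcal/mol in electronic energy and 2.3 kcal/mol with zero-point energy.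

A median correction of -1.3 kcal/mol comes from 338 counted steps of the class; the range -1.6 kcal/mol to -0.7 kcal/mol covers four of five; the step told here lies inside that range.

With 1.3 kcal/mol taken off, the electronic barrier met the barrier with zero-point energy within 0.6 kcal/mol in at least four of five counted steps; the same serves for a further step of the class.

The rule's answer for this step is 2.2 kcal/mol, the calculated barrier 2.3 kcal/mol; they part by 0.1 kcal/mol: inside the margin.

How often such an estimate holds was counted on some computed cases of the class; for further cases it may hold less often.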